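`C[C@@H:7]1[O:1][C:9](=O)[C@@H:4]1N`

Begin with the ring of atoms in which the bonds change, C7, O1, C9 and C4, and write the reaction out: `C[C@@H:7]1[O:1][C:9](=O)[C@@H:4]1N>>C/[CH:7]=[CH:4]\N.O=[C:9]=[O:1]`. The steps classed with this one are steps that start from one molecule, taken from two public data sets and computed anew; they share one pattern of bonds with it: a carbon-carbon bond breaks, a carbon-oxygen bond breaks, a carbon-carbon single bond becomes a double bond and a carbon-oxygen single bond becomes a double bond. Of a structure only the changing bonds, and which of them have an atom in common, decide on membership; 9 non-hydrogen atoms is the largest member's size. What is the reactant? `C[C@@H:7]1[O:1][C:9](=O)[C@@H:4]1N` is a lactone: O1 links C7 to the carbonyl carbon C9, and C4 links C9 back to C7. What sits on these atoms? C7 bears a methyl group and a hydrogen, C4 bears an amino group and a hydrogen, and C9 bears the carbonyl oxygen. Both C7 and C4 are stereocentres as drawn. Which bonds go? C4-C9 breaks and C7-O1 breaks, and the one molecule comes apart into two. At the saddle point the reacting atoms C7, O1, C9 and C4 form a ring of four atoms. What is new in the products? C7-C4 rises to a double bond in `C/[CH:7]=[CH:4]\N`, an enamine with the methyl group on C7 and the amino group on C4 drawn cis. C9-O1 rises to a double bond in `O=[C:9]=[O:1]`, carbon dioxide, where C9 now bears two double bonds to oxygen. One level throughout, B3LYP-D3(BJ)/def2-SVP, gas phase, geometries and harmonic frequencies included; in this class one molecule passes through the saddle point; each barrier is taken from the minimum at the reactant end of the path. At absolute zero the vibrations still hold energy, the zero-point energy; its change up to the saddle point corrects the electronic barrier. The electronic barrier of this step, 34.7 kcal/mol, becomes 32.0 kcal/mol with zero-point energy: the correction amounts to -2.7 kcal/mol. Four in five of 90 counted steps of the class show a correction from -4.0 kcal/mol to -2.4 kcal/mol, median -3.1 kcal/mol; this step's correction lies inside that range. With 3.1 kcal/mol taken off, the electronic barrier met the barrier with zero-point energy within 0.9 kcal/mol in at least four of five counted steps; the same serves for a further step of the class. For this step the median correction gives 31.6 kcal/mol, the computed barrier 32.0 kcal/mol: a gap of 0.4 kcal/mol, inside the margin.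

How often such an estimate holds was counted on some computed cases of the class; for further cases it may hold less often.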